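Both members share one skeleton, `C=[CH:4][C:6](=O)/[CH:3]=[CH:5]\O` for the hydrogen member and `C=[CH:4][C:6](=O)/[CH:3]=[C:5](/N)O` for the amino member. C6 is the carbonyl carbon; it is bonded to C4, the inner carbon of a vinyl group, and to C3. C3 is doubly bonded to C5, and C5 bears a hydroxyl group. The one change sits on C5, where a hydrogen atom is exchanged for an amino group. In the products, `C=[CH:4][CH:5](O)[CH:3]=[C:6]=O` and `C=[CH:4][C:5](N)(O)[CH:3]=[C:6]=O`, the vinyl group stands on C5. C5-C4 forms and C6-C4 breaks. C5-C3 drops to a single bond and C6-C3 rises to a double bond, which leaves a ketene unit at C6. The four reacting atoms C3, C4, C5 and C6 make up a ring of four at the saddle point. The varied group therefore stands directly on an atom that receives a new bond.

The forecaster reasoned that two donor groups on C5 would push electron density through C3 toward the carbonyl oxygen and would stabilise the amino reactant. It reasoned that the saturated C5 of the product would give up this conjugation, and that the transition state should have given up a good part of it as well. With only the hydroxyl group as donor, the hydrogen reactant was expected to have a smaller stabilisation to give up. The forecaster also thought that a vinyl group approaching a carbon enriched by two donors would feel added repulsion. From this it expected the amino member to show the greater barrier, with a clear gap between the two.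

For the energies, what follows is electronic energy at B3LYP-D3/TZVP in the gas phase wherever nothing else is named, with each barrier counted from the reactant as the data set optimised it on its own. The energies are the RGD1 data set's own, at B3LYP-D3/TZVP; the set assigned each saddle point to its reaction with a trained classifier and reports no path followed from any of them at a DFT level; bond orders and charges are ours, at B3LYP-D3(BJ)/def2-SVP on the data set's geometries. On the two barriers: the blind forecast that the hydrogen member would have the lower barrier holds: the barrier in electronic energy at B3LYP-D3/TZVP in the gas phase (above the reactant as the data set optimised it on its own) for the hydrogen member, 77.0 kcal/mol, is lower than that for the amino member, 78.6 kcal/mol. The calculation gives the difference directly: the barrier in electronic energy at B3LYP-D3/TZVP in the gas phase (above the reactant as the data set optimised it on its own) of the amino member lies 1.6 kcal/mol above that of the hydrogen member. On the size of the gap: the blind forecast of 6.0 kcal/mol for the gap by which the hydrogen member would lie below the other, both barriers taken in electronic energy at B3LYP-D3/TZVP in the gas phase (above the reactant as the data set optimised it on its own), came out 4.4 kcal/mol too large.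

The two product sides come next, where the reaction energy in electronic energy at B3LYP-D3/TZVP in the gas phase (between the molecules of the two sides, each as the data set optimised it on its own) for the hydrogen member, 21.8 kcal/mol, is lower than that for the amino member, 34.8 kcal/mol.

Now the two saddle points are set side by side. For what is meant by charge and bond order, the charges are IAO charges and the bond orders are of Wiberg's kind, in the IAO basis, at B3LYP-D3(BJ)/def2-SVP on the data set's geometries. By the calculated bond orders, the transition state is central in both members. For the forming and breaking bonds, the calculation finds that the mean share of their change in bond order that the two forming and breaking bonds have made at the transition state of the hydrogen member, 43%, is smaller than that at the transition state of the amino member, 49%. The varied group stands on C5. There the calculation finds that the charge on C5 at the transition state of the hydrogen member, 0.21 e, is more negative than that at the transition state of the amino member, 0.41 e. The partner of C5 in the new bond is C4, and the calculation finds that the charge on C4 at the transition state of the amino member, -0.26 e, is more negative than that at the transition state of the hydrogen member, -0.22 e. Elsewhere in the ring of four, by the calculation, the two members are about the same in the charge on C6 and the synchronicity, all at the transition state. Which charge goes with the barrier in this pair?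

In this pair the lower barrier in electronic energy at B3LYP-D3/TZVP in the gas phase goes with the less negative charge on C4 at the transition state.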